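`c1coc(/[CH:6]=[CH:3]\[CH2:9][O:1][CH:4]=[CH2:5])c1`

The furan ring stands on C6, bound through the ring carbon next to the furan oxygen, and it is the one substituent on the atoms that react; every other position on them carries hydrogen. C6 is joined by a double bond to C3, and the furan ring and C9 stand cis across that bond. C9 is a methylene carbon that links C3 to the ether oxygen O1. On its other side O1 is bound to C4, a carbon bearing one hydrogen, which is joined by a double bond to the terminal methylene carbon C5. The reactant is `C=COC/C=C\c1ccco1`, and the labelled reaction is `c1coc(/[CH:6]=[CH:3]\[CH2:9][O:1][CH:4]=[CH2:5])c1>>c1coc([C@H:6]([CH2:5][CH:4]=[O:1])[CH:3]=[CH2:9])c1`.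

In this one step C5-C6 forms and O1-C9 breaks. In the same step C4-O1 rises to a double bond and C9-C3 rises to a double bond, while C5-C4 drops to a single bond and C3-C6 drops to a single bond. At the transition state O1, C4, C5, C6, C3 and C9 form a ring of six atoms, in a chair shape.

The product, `[CH2:9]=[CH:3][C@@H:6]([CH2:5][CH:4]=[O:1])c1ccco1`, is an isomer of the reactant with the ether link gone. O1 is now the oxygen of an aldehyde group at C4, and C5 is a methylene carbon between that aldehyde carbon and C6. C3 and C9 make up a vinyl group, with C9 as its terminal methylene carbon. C6 is now a saturated carbon with four different groups: hydrogen, the furan ring, the vinyl group and the arm that ends in the aldehyde. The furan ring is drawn unchanged and stays on C6, which is the one stereocentre of the product, drawn in a single configuration.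

51 reactions that we have computed ourselves make up a card of this reaction's class: each, as drawn, a Claisen-type [3,3]-sigmatropic rearrangement of an allyl vinyl or allyl aryl ether, sulfide or amine, each with a path that joins its two ends; all of them are computed here along the path that passes through a chair-shaped saddle point, start from a 6-substituted allyl vinyl ether, and vary in the (Z) group on the end carbon of the allyl part. Energies are electronic energies at ωB97M-V/def2-TZVP//B3LYP-D3(BJ)/def2-SVP in the gas phase; a barrier counts from the minimum at the reactant end of the path. On the card the middle eight tenths of the barriers run from 31.1 kcal/mol to 34.0 kcal/mol, around a median of 32.1 kcal/mol. How far such an estimate carries, the members show: left out in turn and given the median of the others, they are missed by 1.0 kcal/mol on the mean; for 96% of them the estimate lies within two kcal/mol. Left out in its turn, this reaction is given 32.1 kcal/mol. Its calculated barrier is 32.9 kcal/mol. Among the card's barriers this one lies inside the span that holds eight of ten. The estimate came out 0.8 kcal/mol too low, a miss about as large as the card's mean error of 1.0 kcal/mol. At the saddle point, for C5-C6 eight of ten of the card's reactions have 2.35 Å to 2.44 Å, the card estimates 2.40 Å, and the calculation gives 2.43 Å; for O1-C9 eight of ten of the card's reactions have 1.90 Å to 2.01 Å, the card estimates 1.96 Å, and the calculation gives 2.01 Å. Judged by how far the bond changes have come, the transition state is central.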